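The forecaster saw the two drawn structures, the list of bonds that change, and the level and medium of the question; it saw no geometry, no energy and no bond order. The reactant `C[C@H:5]1CC[O:9][C@H:2]1C` is a five-membered ring that holds one oxygen, O9. C2 sits next to O9 and carries a methyl group and the hydrogen H2. Its ring neighbour C5 carries a methyl group as well. In the product `C[CH2:5]CC[O+:9]=[C-:2]C` the ring is open. C5-C2 breaks, C2-H2 breaks, and C5-H2 forms, so H2 moves from one end of the breaking carbon-carbon bond to the other. The three reacting atoms C2, C5 and H2 make up a ring of three atoms at the transition state. In the product C2 keeps only O9 and its methyl group, and it is drawn with a negative formal charge beside a positive O9.

The forecaster reasoned that this drawing stands for a singlet carbene with an alkoxy group on the carbene carbon. It pictured the step as the reverse of a carbene inserting into a bond between carbon and hydrogen. The forecaster argued that such an insertion would run with almost no barrier of its own and with a strong release of energy. The reverse climb should therefore cover the whole reaction energy and a small amount on top. The forecaster held that two bonds would be given up against a single new one, so that the product should lie high above the reactant. It expected the opening of the ring and the donation from O9 to the carbene centre to take a little off the barrier. From so costly a step the forecaster inferred that the transition state should look like the product. C5-C2 was expected to be long already at that point, and C5-H2 was expected to be stretched only a little beyond its final length.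

The geometry comes first in the calculation, and the path has a single stage. At the start the ring shows a C5-C2 distance of 1.55 Å at the reactant end of the path and a C2-H2 distance of 1.11 Å. The saddle point has lengths of 1.33 Å for C5-H2 and 1.28 Å for C2-H2 and 2.28 Å for C5-C2 at the transition state. For the position of H2 between its two carbon atoms, C2-H2 at the transition state, 1.28 Å, is shorter than C5-H2, 1.33 Å. The new bond to hydrogen ends at a C5-H2 distance of 1.10 Å at the product end of the path.

How much bonding is left at the saddle point is a matter of bond orders; charges are IAO charges and bond orders are Wiberg bond orders in the IAO basis, at B3LYP-D3(BJ)/def2-SVP. The calculation gives C5-H2 with a bond order of 0.42 at the transition state, C2-H2 with a bond order of 0.51 and C5-C2 with a bond order of 0.43. The link from the oxygen to the carbene carbon appears as O9-C2 with a bond order of 1.17. Over the whole set, the three forming and breaking bonds have made 49% of their change in bond order on average, and the calculation gives a synchronicity of 0.92 at the transition state. The charge on the carbon that gives up its hydrogen goes from 0.10 e on C2 at the reactant end of the path to -0.03 e on C2 at the transition state.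

The question of height needs a convention: energies are given in electronic energy at ωB97M-V/def2-TZVP//B3LYP-D3(BJ)/def2-SVP in the gas phase, unless something else is named, and a barrier is counted from the minimum at the reactant end of the path. The calculation gives a reaction energy of 64.3 kcal/mol in electronic energy between the minima at the two ends of the path at ωB97M-V/def2-TZVP//B3LYP-D3(BJ)/def2-SVP in the gas phase. For the climb itself, on this one geometry the barrier in electronic energy above the minimum at the reactant end of the path in the gas phase comes to 85.4 kcal/mol at B3LYP-D3(BJ)/def2-SVP, 88.7 kcal/mol at M06-2X/def2-TZVP and 88.7 kcal/mol at ωB97M-V/def2-TZVP. At this last level the barrier lies further above the reaction energy than the forecaster expected, so the guess of almost no barrier for the insertion came out too low.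

The guesses can now be taken in turn. On the height, the blind forecast of 88.0 kcal/mol for the barrier in electronic energy above the minimum at the reactant end of the path at ωB97M-V/def2-TZVP//B3LYP-D3(BJ)/def2-SVP in the gas phase came out 0.7 kcal/mol too low, which counts as a hit. On the look of the saddle point, the blind forecast that the transition state would be late does not hold: the saddle point is central. On the new bond to hydrogen, the blind forecast of 1.28 Å for C5-H2 at the transition state came out 0.05 Å too short, which counts as a hit. On the opening ring bond, the forecast of 2.30 Å for C5-C2 came out 0.02 Å too long, which counts as a hit.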